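In `c1cncc([C:5](/[CH:7]=[CH:3]/COC[CH:6]=[CH2:1])=[CH2:2])c1>>c1cncc([C:5]2=[CH:7][C@H:3]3COC[C@H:6]3[CH2:1][CH2:2]2)c1`, a pyridine ring, attached through the carbon two bonds from its nitrogen, sits on C5, an inner carbon of the conjugated diene that runs C2, C5, C7, C3. The step drawn here, read from left to right, is an intramolecular Diels-Alder reaction. The reactant is a single open-chain molecule: its diene and its terminal alkene belong to the same chain, and the pyridine is its only ring. C2 is an unsubstituted methylene end of the diene, while the other end, C3, carries one hydrogen and a methylene group bound to the ether oxygen. A second methylene on that oxygen leads to C6, which bears one hydrogen and is double-bonded to the methylene end C1. The double bond between C3 and C7 is drawn trans, with C5 and the chain on C3 on opposite sides. The product is a fused bicycle, made of a six-membered carbocycle and a five-membered ring containing the ether oxygen, with the pyridine ring as a substituent. C3-C6 forms, closing the oxygen-containing ring and becoming the bond that the two rings share, and C2-C1 forms, closing the carbocycle. C5-C2 drops to a single bond, C3-C7 drops to a single bond and C6-C1 drops to a single bond. C7-C5 rises to a double bond, and this ring alkene carries the pyridine ring at C5. C1 and C2 are ring methylenes in the product, and C3 and C6 are drawn as stereocentres, each with one hydrogen. Energies, geometries and harmonic frequencies alike come from B3LYP-D3(BJ)/def2-SVP, gas phase; in this class one molecule becomes another; the two reaction energies told here are taken between the reactant and the product, each at its lowest located minimum, as the product side's energy less the reactant side's. This step's reaction energy: -39.2 kcal/mol in electronic energy, -35.1 kcal/mol with zero-point energy; the correction is +4.1 kcal/mol. Every vibration keeps some energy even at absolute zero, its zero-point energy; no molecule is gained or lost here, so the correction reflects stiffer or softer vibrations, not more or fewer of them. For the 14,077 computed steps of whatever class in which one molecule becomes another, the largest with 26 non-hydrogen atoms, around a median of 0.0 kcal/mol, four in five of the corrections lie from -0.9 kcal/mol to +1.8 kcal/mol; where no class is known, nothing is added to the electronic reaction energy; keep a margin of 1.8 kcal/mol. Counting this class alone, 360 steps give a median correction of +4.1 kcal/mol, four in five between +3.6 kcal/mol and +4.6 kcal/mol; the step told here stands inside that range. To estimate the reaction energy with zero-point energy of a further step of this class, add 4.1 kcal/mol to its electronic reaction energy and allow 0.5 kcal/mol, as far as that range reaches from the median; neither margin says how accurate a reaction energy is at this level: each measures the spread of the correction. This step by the coarser rule: -39.2 kcal/mol unchanged, against -35.1 kcal/mol from the calculation, a gap of 4.1 kcal/mol, outside that rule's margin of 1.8 kcal/mol. With the class's median, -39.2 kcal/mol plus 4.1 kcal/mol, the estimate for this step, -35.1 kcal/mol, meets the computed value to the tenth; here the class's rule comes nearer.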